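Which bonds change when a nitrile oxide bearing bromine meets a ketone bearing an oxazole ring, and what barrier does that step have?

The ring of atoms in which the bonds change is read from the step as drawn, `Br[C:4]#[N+:5][O-:7].C[C:9](c1ncco1)=[O:3]>>C[C@@:9]1(c2ncco2)[O:7][N:5]=[C:4](Br)[O:3]1`: at the saddle point it holds five atoms, C4, O3, C9, O7 and N5. The step drawn here, read from left to right, is a 1,3-dipolar cycloaddition of a nitrile oxide to a carbonyl group.

The nitrile oxide is `[O-:7][N+:5]#[C:4]Br`. Its carbon, C4, bears bromine and is joined by a triple bond to N5, and N5 bears O7. As drawn, N5 carries a formal positive charge and O7 a formal negative charge. The ketone is `C[C:9](=[O:3])c1ncco1`. Its carbonyl carbon, C9, bears a methyl group and an oxazole ring, and a double bond joins it to O3. The oxazole ring has five atoms, and it is attached to C9 through the ring carbon that stands between the ring oxygen and the ring nitrogen. Bromine stays on C4, and the methyl group and the oxazole ring stay on C9.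

Two bonds form. C4-O3 forms between the carbon of the nitrile oxide and the carbonyl oxygen, and O7-C9 forms between the oxygen of the nitrile oxide and the carbonyl carbon. C4-N5 drops to a double bond, and O3-C9 drops to a single bond. O7-N5 is drawn single on both sides of the arrow.

The product, `C[C@@:9]1(c2ncco2)[O:7][N:5]=[C:4](Br)[O:3]1`, holds a new five-membered ring of two oxygens, one nitrogen and two carbons, and its formal charges are gone. C9 is now a stereocentre with four different neighbours: the methyl group, the oxazole ring, O3 and O7.

Counted from the separated molecules; in this class two molecules meet at the saddle point; all at B3LYP-D3(BJ)/def2-SVP in the gas phase, the geometries and harmonic frequencies too. Added here is the change in zero-point energy, the energy that a molecule's vibrations keep even at absolute zero. In electronic energy 8.9 kcal/mol, with zero-point energy 9.4 kcal/mol: this reaction's correction comes to +0.5 kcal/mol. Over 47 counted reactions of the class: a median of +1.0 kcal/mol, +0.7 kcal/mol to +1.7 kcal/mol for four in five. For a further reaction of the class: its electronic barrier plus 1.0 kcal/mol, margin 0.7 kcal/mol: enough in at least four of five counted reactions. 8.9 kcal/mol plus 1.0 kcal/mol makes 9.9 kcal/mol; computed: 9.4 kcal/mol; the gap, 0.5 kcal/mol, lies inside the margin.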